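In `C[C:4](C)=[C:6](O)/[CH:7]=[CH:8]/N>>C[C:4]1(C)[C:6](O)=[CH:7][CH:8]1N` nothing has to break outright; the bond that has to be made is C4-C8. The steps classed with this one are steps that start from one molecule, taken from a public data set and computed anew; they share one pattern of bonds with it: a carbon-carbon bond forms, a carbon-carbon single bond becomes a double bond and two carbon-carbon double bonds become single bonds. The sorting looks at the changing bonds and at which of them share an atom, at nothing beyond in the molecule; the members hold up to 10 non-hydrogen atoms. The reactant is a conjugated diene, an open chain of the four carbons C4, C6, C7 and C8, with double bonds drawn at C6-C4 and C7-C8 and a single bond drawn at C6-C7. C4, one end of the diene, carries two methyl groups and no hydrogen. C6 carries a hydroxyl group and C7 carries one hydrogen. C8, the other end, carries one hydrogen and an amino group, and the amino group is drawn trans to C6 across C7-C8. The two ends of the diene are the atoms that join: C4-C8 forms. C6-C4 drops to a single bond, C6-C7 rises to a double bond and C7-C8 drops to a single bond. At the saddle point the reacting atoms form a ring of four atoms. In the product, a cyclobutene, C4 is a saturated carbon bonded to both C6 and C8 and bearing the two methyl groups, C6 bears the hydroxyl group on the ring double bond, and C8 is a saturated carbon bearing the amino group and one hydrogen. Electronic energies in the gas phase, barriers from the minimum at the reactant end of the path; both levels on geometries from B3LYP-D3(BJ)/def2-SVP. The barrier of this step: 35.1 kcal/mol at B3LYP/def2-SVP; 33.7 kcal/mol at B3LYP-D3(BJ)/def2-SVP; the move, -1.4 kcal/mol. Over 388 steps of the class, computed alike, that change has a median of -0.5 kcal/mol; its middle eight tenths run from -1.2 kcal/mol to +0.1 kcal/mol: this step lies under the lower end of that span. -0.5 kcal/mol: so small is the class's median move between B3LYP/def2-SVP and B3LYP-D3(BJ)/def2-SVP; for a next step of this class computed alike the allowance is what matters, 0.7 kcal/mol around the barrier at B3LYP/def2-SVP with the median added; eight of ten or more of the counted steps lay inside. Taken as it is, this step's barrier at B3LYP/def2-SVP misses the one at B3LYP-D3(BJ)/def2-SVP by 1.4 kcal/mol; the class's median added gives a sum of 34.6 kcal/mol, 0.9 kcal/mol away: outside the allowance. This step belongs to the 388 steps counted.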